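We have two molecules on the board, so let us begin with what sits on each reacting atom. In `C[CH2:5][C:2](C)([NH2:6])OC`, C2 carries four groups: a methoxy group, a methyl group, the amino nitrogen N6 with its hydrogen H6, and an ethyl group joined through its methylene carbon C5. In `[CH2:7]=[C:8]=N`, the central carbon C8 has two double bonds, one to a nitrogen that bears a hydrogen and one to the methylene end C7.

Drawn with labels, the whole change is `CO[C:2](C)([NH2:6])[CH2:5]C.N=[C:8]=[CH2:7]>>[H]/[N:6]=[C:2](\C)OC.[H]/N=[C:8](/[CH3:7])[CH2:5]C`.

Let us read it from left to right. C5 leaves C2 and ends up on C8, and H6 leaves N6 and ends up on C7. Two bonds form, C7-H6 and C5-C8, and two break, H6-N6 and C5-C2. C2-N6 rises to a double bond, and C7-C8 drops to a single bond. On one side we are left with a carbon that keeps its methyl and methoxy groups and has a double bond to N6. On the other side C8 now carries the ethyl group, a methyl group built from C7 and the former H6, and its nitrogen. The methoxy group and the hydrogen on the nitrogen of the second molecule stay where they are. The six reacting atoms H6, N6, C2, C5, C8 and C7 form a ring of six atoms at the transition state.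

What should we make of this from the structures alone? The forecaster reasoned that this step would have to break a strong carbon-carbon single bond. It thought that a saturated alkyl group would have to migrate through a cyclic transition state. The forecaster concluded that this would demand more than the hydrogen shift of an ordinary ene reaction. The forecaster expected H6 to move with little reorganisation. The ethyl group would have to swing over to C8. C5-C2 would have to stretch before the new carbon-carbon bond could form. The forecaster therefore expected the change at H6-N6 to come first and the change at C5-C2 to come second. The transition state should lie late, and the stretched C5-C2 bond should be its main feature. The path should run in two stages, with the hydrogen transfer followed by the alkyl shift.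

Now we walk along the path, and we write two conventions in the corner of the board. The level is B3LYP-D3(BJ)/def2-SVP in the gas phase and the energies are given in electronic energy, unless something else is named; a barrier is counted from the complex of the two partners. For the bonds, by bond order is meant the Wiberg bond order in the IAO basis, by charge the IAO charge.

Four bonds are what we watch in the molecule, and we note the length and order of each: C7-H6, C5-C8, H6-N6 and C5-C2. 2% into the stretch of the path in which the bonds change, the electronic energy at B3LYP-D3(BJ)/def2-SVP in the gas phase stands at 46.0 kcal/mol above the complex of the two partners; C7-H6 is 2.09 Å long (bond order 0.04), C5-C8 is 2.54 Å long (0.03), H6-N6 is 1.02 Å long (0.88), C5-C2 is 1.85 Å long (0.85).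

Next we look at the top of the climb. Where does the transition state lie? The transition state lies at 47% of the stretch of the path in which the bonds change. We note the same four bonds there, along with the height: 47% into the stretch of the path in which the bonds change, the electronic energy at B3LYP-D3(BJ)/def2-SVP in the gas phase stands at 75.6 kcal/mol above the complex of the two partners; C7-H6 is 1.93 Å long (bond order 0.11), C5-C8 is 2.12 Å long (0.39), H6-N6 is 1.06 Å long (0.78), C5-C2 is 2.31 Å long (0.37). At 47% of that stretch the path is not yet at its end: the energy there lies 98.5 kcal/mol above the minimum at the product end of the path. The step comes out with a reaction energy of -22.9 kcal/mol in electronic energy between the minima at the two ends of the path at B3LYP-D3(BJ)/def2-SVP in the gas phase.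

How high is the top of the climb? The climb comes out as a 75.6 kcal/mol barrier in electronic energy above the complex of the two partners at B3LYP-D3(BJ)/def2-SVP in the gas phase. Beside it we write an 83.9 kcal/mol barrier in electronic energy above the complex of the two partners at ωB97M-V/def2-TZVP//B3LYP-D3(BJ)/def2-SVP in the gas phase. On the height, the blind forecast of 40.0 kcal/mol for the barrier in electronic energy above the complex of the two partners at B3LYP-D3(BJ)/def2-SVP in the gas phase lies 35.6 kcal/mol under the calculated value. The blind forecast that the transition state would be late does not hold: judged by how far the bond changes have come, the transition state is early.

How do the four changes stand against one another at the saddle point? Take the carbon-carbon bonds as a pair: C5-C2 is further along than C5-C8 at the transition state. Moving over to the hydrogen, at the transition state, H6-N6 is less advanced than C5-C8, and at the transition state, H6-N6 and C7-H6 are about equally far along.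

Now we turn from the saddle point to the whole stretch. Do the bonds change together or one after the other? The two bonds to C5 come up next: C5-C2 is half changed at 40% of the stretch of the path in which the bonds change, and C5-C8 is half changed at 53% of that stretch. The two bonds to H6 are the other pair: H6-N6 is half changed at 78% of that stretch, and C7-H6 is half changed at 80% of that stretch. Along the path H6-N6 and C7-H6 change together. Set across the pairs, along the path C7-H6 lags behind C5-C2, and along the path H6-N6 lags behind C5-C8. Then the sequence: the blind forecast that H6-N6 would change before C5-C2 along the path does not hold: along the path C5-C2 changes before H6-N6. The forecast that the path would run in two stages does not hold: along the path the bonds change in one stage.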